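Notes to self on the amine plus carbon dioxide step. The whole reaction as drawn is `O=[C:1]=[O:8].C=C[CH:3](C)[NH2:9]>>O=[CH:1][OH:8].[H]/[N:9]=[C:3](/C)C=C`. Start with what sits where. In `C=C[CH:3](C)[NH2:9]` the carbon C3 carries four things: a vinyl group, a methyl group, the hydrogen H3 and the amino nitrogen N9. N9 carries two hydrogens, and H9 is the one that counts here. The partner `O=[C:1]=[O:8]` is just C1 between two oxygens, and O8 is the oxygen that takes part.

Bond bookkeeping from the drawings. C1-H3 forms and O8-H9 forms. C3-H3 breaks and N9-H9 breaks. C3-N9 rises to a double bond, and C1-O8 drops to a single bond. The products are `O=[CH:1][OH:8]` and `[H]/[N:9]=[C:3](/C)C=C`. The reacting atoms C1, H3, C3, N9, H9 and O8 make a ring of six atoms at the transition state.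

What would one expect without any number? The forecaster pictured H3 moving as a hydride to C1 and H9 moving as a proton to O8. The forecaster judged the hydride part to be the difficult event. It reasoned that the hydrogen on N9 would turn acidic only once C3 had started to give up H3. From this it expected a staggered path through a single transition state in two recognisable stages, hydride shift and then proton completion. Within the proton part, the forecaster expected N9-H9 to stretch and weaken before O8-H9 had really formed. The forecaster thought both products costly relative to the starting pair, so the transition state should sit late. For an uncatalysed double transfer of this sort it expected a demanding barrier.

Now the calculation. Conventions, said once: unless something else is named, an energy here is an electronic energy at B3LYP-D3(BJ)/def2-SVP in the gas phase, and a barrier is counted from the complex of the two partners. Also, the bond orders are of Wiberg's kind, in the IAO basis and the charges are IAO charges.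

Walk the path from the reactant end, keeping an eye on the four bonds to hydrogen. The thing to check at the start of the stretch is where H3 and H9 stand relative to their old and new partners: at 2% of the stretch of the path in which the bonds change the electronic energy at B3LYP-D3(BJ)/def2-SVP in the gas phase is 14.2 kcal/mol above the complex of the two partners, with C1-H3 at 1.90 Å (bond order 0.06), O8-H9 at 1.95 Å (0.03), C3-H3 at 1.13 Å (0.84), N9-H9 at 1.01 Å (0.89).

Next question: where along this stretch is the top? In the calculation, the transition state lies at 63% of the stretch of the path in which the bonds change. On the position of the saddle point, the blind forecast that the transition state would be late does not hold: judged by how far the bond changes have come, the transition state is central.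

How high is the top? The path's own level yields a barrier in electronic energy above the complex of the two partners at B3LYP-D3(BJ)/def2-SVP in the gas phase that comes to 39.4 kcal/mol. A single point on the same geometry has a barrier in electronic energy above the complex of the two partners at ωB97M-V/def2-TZVP//B3LYP-D3(BJ)/def2-SVP in the gas phase that comes to 48.8 kcal/mol. The blind forecast of 48.0 kcal/mol for the barrier in electronic energy above the complex of the two partners at B3LYP-D3(BJ)/def2-SVP in the gas phase lies 8.6 kcal/mol over the calculated value.

Do the two hydrogens travel as a pair or in sequence? Comparing the new bonds, along the path C1-H3 changes before O8-H9. The same question for the two old bonds: along the path C3-H3 changes before N9-H9. To pin the hydride pair down, C3-H3 is half changed at 37% of the stretch of the path in which the bonds change, and C1-H3 is half changed at 40% of that stretch. For the proton pair, N9-H9 is half changed at 81% of that stretch, and O8-H9 is half changed at 81% of that stretch. Regarding the sequence inside that proton pair, the blind forecast that N9-H9 would change before O8-H9 along the path stays open: the calculation does not settle it. As to the number of stages, the forecast that the path would run in two stages does not hold: the path runs in one stage.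

Finally the product end of the stretch, same four bonds, now looking at how H9 sits between N9 and O8: at 100% of the stretch of the path in which the bonds change the electronic energy at B3LYP-D3(BJ)/def2-SVP in the gas phase is 28.0 kcal/mol above the complex of the two partners, with C1-H3 at 1.11 Å (bond order 0.87), O8-H9 at 1.03 Å (0.64), C3-H3 at 2.05 Å (0.03), N9-H9 at 1.50 Å (0.23).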